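The question: how far along its path does the saddle point of this ketene and alkyne step lie, and where does that place it among the steps of its class?

On the ketene `COC[C:9](COC)=[C:2]=O`, the reacting carbon C9 carries two methoxymethyl groups, each joined to C9 through its methylene carbon, and C9 has no hydrogen. The other reacting carbon of the ketene, C2, carries the oxygen and no further group, and it stands between that oxygen and C9 with a double bond on each side. On the alkyne `C[C:1]#[CH:4]`, which is propyne, C1 carries a methyl group and C4 carries one hydrogen, and a triple bond joins the two. The reaction as drawn is `COC[C:9](COC)=[C:2]=O.C[C:1]#[CH:4]>>COC[C:9]1(COC)[C:2](=O)[CH:4]=[C:1]1C`.

The step drawn here, read from left to right, is a [2+2] cycloaddition of a ketene with an alkyne to a cyclobutenone.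

The product `COC[C:9]1(COC)[C:2](=O)[CH:4]=[C:1]1C` has a four-membered ring that holds one ketone carbonyl and one carbon-carbon double bond. Two bonds form. C9-C1 forms between the carbon with the two methoxymethyl groups and the alkyne carbon with the methyl group. C2-C4 forms between the carbonyl carbon of the ketene and the alkyne carbon with the hydrogen. The two new bonds share no atom, and each ketene carbon gains one alkyne carbon as a partner.

Two drawn bonds change their order. C9-C2 drops to a single bond. C4-C1 drops to a double bond. No atom leaves, and the product holds every atom of the two reactants.

Read around the ring of the product, the atoms run C9, C2, C4, C1 and back to C9. C9 ends with four carbon neighbours: the two methylene carbons, C2 and C1. C2 keeps its oxygen as the ketone carbonyl and now stands between C9 and C4. C4 keeps its hydrogen and stands between C2 and C1. C1 keeps its methyl group and stands between C4 and C9. The methyl group therefore sits on the ring double bond at the carbon next to C9, and the hydrogen sits on the ring double bond at the carbon next to the carbonyl. The ether oxygens of the methoxymethyl groups appear in none of the bond changes, and these groups stay on C9 throughout.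

How far a bond has come means the share that it has made of its change in Wiberg bond order between the path's two ends; energies are electronic, at B3LYP-D3(BJ)/def2-SVP, in the gas phase, counted from the complex of the two partners. 24.9 kcal/mol is the barrier, -40.7 kcal/mol the reaction energy. At the saddle point C9-C1 measures 2.65 Å (bond order 0.26) and C2-C4 measures 1.60 Å (bond order 0.75). There the two forming bonds have come 49% of their way on the mean; in its class, 39 steps computed alike, the median is 42% and eight of ten lie between 29% and 46%: this step lies over the upper end of that span. These steps split at their median reaction energy, -40.0 kcal/mol: the more downhill half has its saddle points at a median of 36%, the other half at 45%: in this class the bonds have come less far at the saddle points of the more downhill steps; this step is of the more downhill half. Three classes, computed alike and ordered by their median reaction energies, each with that median and, behind it, the median of how far the bonds have come at its saddle points: this step's class, 39 steps: -40.0 kcal/mol, 42%; a hetero-Diels-Alder reaction of a diene with a heterodienophile, 617 steps: -15.4 kcal/mol, 43%; an uncatalysed transfer of two hydrogens from an alcohol to an imine, 76 steps: +3.8 kcal/mol, 52%. Of every 100 steps of this step's class 0 have the bond in C9-C1's place further along at the saddle point, 97 the one in C2-C4's place, and in 3 the two are level or no call can be made; in this step C2-C4 is the further along. In this step's class the bonds have come within 13 points of the class's median in eight of ten or more of the steps: so much to allow for on a next step of the class; less far the more downhill that next step is.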